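A methyl group and a cyanophenyl group stand next to the reacting carbons in `C[C:9]1=[CH:1][CH2:4][CH:3]=[C:11](c2cccc(C#N)c2)[CH2:6]1>>C[c:9]1[cH:1][cH:4][cH:3][c:11](-c2cccc(C#N)c2)[cH:6]1.[H][H]`. The step drawn here, read from left to right, is a loss of dihydrogen from a cyclohexa-1,4-diene to an arene. The left side is a single molecule: a six-membered carbocycle with two ring double bonds, two ring methylene groups opposite each other, and two substituents. Its methyl group is on C9, an alkene carbon doubly bonded to C1, and its aryl group is on C11, an alkene carbon doubly bonded to C3. That aryl group is a benzene ring with a cyano group in the meta position relative to the bond to C11. C4 lies between C1 and C3, each of which carries one hydrogen. C6 lies between C9 and C11, with the methyl-bearing carbon on one side and the aryl-bearing carbon on the other. C4 and C6 each hold two hydrogens, and the ones that leave are H4 on C4 and H6 on C6. The bonds that are gone on the product side are H4-C4 and C6-H6, and the new bond is H4-H6. Two molecules stand on the right. One is dihydrogen, `[H][H]`, made of H4 and H6. The other is `C[c:9]1[cH:1][cH:4][cH:3][c:11](-c2cccc(C#N)c2)[cH:6]1`, a biaryl of two benzene rings joined by a single bond, one carrying the methyl group and the other the cyano group. C4 and C6 are now arene carbons bearing one hydrogen each. C4-C1, C4-C3, C9-C6 and C6-C11, single bonds in the diene, gain double-bond character. C1-C9 and C11-C3, double in the diene, are ring bonds of the arene on the product side. By reaction energy is meant the difference between the separate, relaxed molecules of the two sides; the geometries come from B3LYP-D3(BJ)/def2-SVP and stay the same at both levels; the energies are electronic, in the gas phase. The reaction energy of this step is -0.2 kcal/mol at B3LYP-D3(BJ)/def2-SVP, 2.1 kcal/mol at ωB97M-V/def2-TZVP; that is a shift of +2.3 kcal/mol; the two levels give the reaction energy opposite signs. In this class, with 117 steps counted, the shift has its median at +2.7 kcal/mol; +2.3 kcal/mol to +3.5 kcal/mol holds eight of ten; this step is among those counted and lies at the lower end of that span. On a further step of the class, the reaction energy at ωB97M-V/def2-TZVP is estimated as the one at B3LYP-D3(BJ)/def2-SVP plus 2.7 kcal/mol, usually to within 0.8 kcal/mol (how far the span above reaches from its median); the margin is on the shift between the two levels alone, not on how accurate either level is. Applied to this step, the rule turns -0.2 kcal/mol into 2.5 kcal/mol (plus 2.7 kcal/mol); at ωB97M-V/def2-TZVP the calculation gives 2.1 kcal/mol; 0.4 kcal/mol apart, inside the margin.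

How often such an estimate holds was counted on some computed cases of the class; for further cases it may hold less often.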